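Start with the groups, straight off the drawing: `C[C:2](/[CH:5]=[C:7](/c1cccc([N+](=O)[O-])c1)[CH:3]=[CH2:9])=[C:1]=O>>C[C:2]1=[CH:5][C:7](c2cccc([N+](=O)[O-])c2)=[CH:3][CH2:9][C:1]1=O`. C1 is the ketene carbon, double-bonded to oxygen on one side and to C2 on the other. C2 carries a methyl group and ties the ketene to the rest of the chain through C5. C5 bears one hydrogen and is double-bonded to C7. C7 carries the aryl ring, a phenyl group with a nitro group meta to the point of attachment, and it is bonded to C3. C3 bears one hydrogen and is double-bonded to C9, the methylene end of the chain. So the chain has double bonds at C1-C2, C5-C7 and C3-C9, with single bonds at C2-C5 and C7-C3 between them. About C5-C7 the drawing has C2 and C3 cis to each other, with the aryl ring trans to C2.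

The chain from C1 to C9 holds six carbons, so joining its two ends closes a six-membered ring. Now push the bonds along it. C1-C9 forms. C3-C9 drops to a single bond, and C7-C3 rises to a double bond. C5-C7 drops to a single bond, and C2-C5 rises to a double bond. C1-C2 drops to a single bond, and C1 ends up as a ring ketone carbon bonded to C2 and C9. No hydrogen changes place: C9 has two on both sides of the arrow, C5 and C3 have one each. The methyl group and the aryl ring stay where they are, on C2 and C7, and the nitro group, the one place with formal charges, takes no part in the bonds that change.

No structure was relaxed in a solvent: each number there rests on single points at the gas-phase geometries and is set against the gas phase; energies are electronic, at B3LYP-D3(BJ)/def2-SVP, the barrier counted from the minimum at the reactant end of the path; 0.5 kcal/mol or less counts as about the same. The calculation gives this ring closure a barrier of 6.4 kcal/mol in the gas phase. For acetonitrile, the conductor-like model lowers the barrier by 0.5 kcal/mol; SMD lowers it by 0.7 kcal/mol: the first counts as about the same as in the gas phase. For toluene, the conductor-like model lowers the barrier by 0.2 kcal/mol; SMD lowers it by 0.4 kcal/mol: both count as about the same as in the gas phase. Between the two solvents in the conductor-like model the barrier differs by 0.3 kcal/mol, which counts as about the same. The charges are IAO charges. The labelled atoms are the carbons C1, C2, C5, C7, C3 and C9 of the chain as drawn: C1-C9 forms, C2-C5 and C7-C3 rise to double bonds, and C1-C2, C5-C7 and C3-C9 drop to single bonds. The labelled atoms bear 0.12 e less charge, whatever its sign, at the transition state than at the reactant end of the path. Of every 100 steps computed alike whose labelled atoms bear over 0.10 e less charge, signs aside, at the transition state, acetonitrile in the conductor-like model lowers the barrier in 31, leaves it about the same in 35 and raises it in 34: this step is one of the 35 with about the same barrier; in SMD acetonitrile lowers this step's barrier.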